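Question: what does the step `C[Si:7](C)(C)[C:2](C1CCC1)=[O:4]>>C[Si:7](C)(C)[O:4][C:2]C1CCC1` do to its bonds, and what does its barrier amount to in two kinds of calculation?

As drawn in the reactant, Si7 carries three methyl groups and C2, and its neighbour C2 carries Si7, the doubly bonded O4 and a cyclobutyl ring. The step drawn here, read from left to right, is a 1,2-shift of silicon from carbon to oxygen in an acylsilane. The silyl part of the reactant is a trimethylsilyl group, and the acyl part is a cyclobutanecarbonyl group. O4 is a terminal oxygen whose sole neighbour is C2. Neither C2 nor O4 bears a hydrogen. The ring has four carbons joined by single bonds, three of them methylene groups. The fourth ring carbon, a methine, is bound to C2. No atom of the reactant bears a formal charge.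

Three bonds change between the labelled atoms. Si7-O4 forms, which gives the silicon O4 as a new neighbour. Si7-C2 breaks. C2-O4 drops to a single bond. The three methyl groups stay on Si7 and the cyclobutyl ring stays on C2, and no bond inside these groups changes as drawn.

The product is a neutral isomer of the reactant, a siloxycarbene: O4 now bears Si7 and C2, Si7 bears O4 and its three methyl groups, and C2 bears O4 and the ring, with two bonds and no hydrogen.

Gas phase, electronic energies, barriers from the reactant at its lowest located minimum; the geometries come from B3LYP-D3(BJ)/def2-SVP. At M06-2X/def2-TZVP this step's barrier is 30.3 kcal/mol, at ωB97M-V/def2-TZVP 30.1 kcal/mol: a move by -0.2 kcal/mol. The 43 steps of its class computed alike show -0.2 kcal/mol in the median for that change, eight of ten between -0.5 kcal/mol and 0.0 kcal/mol: this step lies inside that span. A small median move, -0.2 kcal/mol: what counts on a next step of this class computed alike is the allowance, 0.3 kcal/mol around the barrier at M06-2X/def2-TZVP with the median added: it held in eight of ten or more of these steps. On this step itself 30.3 kcal/mol with the median added gives 30.1 kcal/mol, 0.0 kcal/mol from the 30.1 kcal/mol at ωB97M-V/def2-TZVP: within that allowance; without the median added the miss is 0.2 kcal/mol; this step is one of the 43 steps counted.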